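Study notes, the reaction as drawn: `O=C(NC1CCCCC1)[C@@H](c1cccnc1)N(C(=O)[CH2:8][Cl:9])c1ccc(F)cc1.COC(=O)C[S-:6]>>COC(=O)C[S:6][CH2:8]C(=O)N(c1ccc(F)cc1)[C@@H](C(=O)NC1CCCCC1)c1cccnc1.[Cl-:9]`.

The forecaster reasoned that S6 would attack C8 from the back and that chloride would leave in one step. As drawn, from left to right, this step is a displacement of chloride from a chloroacetamide by a thiolate. Reading the drawing myself: in the substrate, C8 is a methylene carbon that carries Cl9 and is bonded to the amide carbonyl carbon. The amide nitrogen also bears the fluorophenyl ring. In the thiolate, S6 carries the formal negative charge and sits on a methylene group next to the methyl ester. C8-S6 forms and C8-Cl9 breaks in the same step.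

The forecaster expected the anion and the substrate to attract each other strongly before any bond changed. The forecaster reasoned that the neighbouring carbonyl group would lower the barrier and would help spread the negative charge. Sulfur was thought to suit this carbon as a soft nucleophile, and chloride was thought to be a reasonable leaving group. Against that, the forecaster argued that the ester group would make the sulfur slightly poorer in electrons. The attracted pair should also lose some of its stabilisation at the transition state, and the amide surroundings should add a small cost. The forecaster concluded with one figure for the barrier.

The forecaster reasoned that the step would release energy, and that the transition state would be somewhat early. From this it expected C8-Cl9 to be stretched beyond its normal length and C8-S6 to stay above its final length.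

A note on conventions: what follows is electronic energy from OrbMol v2 in the gas phase, with each barrier counted from the complex of the two partners, wherever nothing else is named. Structures and energies are those of the neural network potential OrbMol v2, which imitates ωB97M-V/def2-TZVPD; only one starting conformer was followed.

The step needs a barrier of 5.1 kcal/mol, and the blind forecast of 8.0 kcal/mol for the barrier turned out 2.9 kcal/mol too high.

Now the geometry. The charges are GFN2-xTB charges and the bond orders are of Wiberg's kind from GFN2-xTB, on the potential's geometries. Take the carbon-chlorine bond: the optimised structures show C8-Cl9 measuring 1.83 Å at the reactant end of the path. Next comes a C8-Cl9 bond order of 0.56 at the transition state, with C8-Cl9 measuring 2.10 Å. The forecast of 2.23 Å for C8-Cl9 turned out 0.13 Å too long, which counts as a hit.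

Sulfur next: the calculation shows C8-S6 measuring 1.81 Å at the product end of the path. Beside that stand a C8-S6 bond order of 0.30 at the transition state and C8-S6 measuring 2.58 Å. On this bond, the forecast of 2.52 Å for C8-S6 turned out 0.06 Å too short, which counts as a hit.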